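The 3,5-difluorophenyl member: `CC[C@@:1]1(c2cc(F)cc(F)c2)[CH2:9][C:7](=O)[O:8]1>>CC[C:1](c1cc(F)cc(F)c1)=[O:8].O=[C:7]=[CH2:9]`

The 2-furyl member: `CC[C@:1]1(c2ccco2)[CH2:9][C:7](=O)[O:8]1>>CC[C:1](c1ccco1)=[O:8].O=[C:7]=[CH2:9]`

The two reactions shown share their class: either one, taken from left to right as drawn, is a [2+2] cycloreversion of a beta-lactone to a ketene and a carbonyl compound.

One swap between the two structures: the group on C1 is a 3,5-difluorophenyl ring in the 3,5-difluorophenyl member and a 2-furyl ring in the 2-furyl member. Left-hand side, each member: a single molecule with a four-membered ring running C1, C9, C7, O8 and back to C1. C7 is the carbonyl carbon, its carbonyl oxygen standing outside the ring, and C9 is a methylene. C1 carries an ethyl group and the swapped group besides its two ring bonds. Right-hand side, each member: two molecules. One is ketene, with C9 as its methylene end and C7 as its central carbon. The other is a ketone, with O8 as the carbonyl oxygen on C1.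

Bonds gone, the same in both members: C9-C1 and O8-C7. That opens the ring and gives two separate molecules. New on the right: C9-C7 rises to a double bond, and C1-O8 rises to a double bond.

The swapped group sits directly on C1, an atom whose bonds change, on both sides: a ring carbon on the left, the ketone's carbonyl carbon on the right. The ketene holds none of it. In the 2-furyl member, C1 is bonded to the furan carbon next to the furan oxygen. In the 3,5-difluorophenyl member, the two fluorines stand further off, meta to the bond to C1.

A reaction energy is, for both members, the difference between the separate, relaxed molecules of the two sides, left-hand side subtracted from right-hand side; only the kind of energy changes; level and medium stay B3LYP-D3(BJ)/def2-SVP and the gas phase; reactants and products keep the structures optimised at B3LYP-D3(BJ)/def2-SVP, where their harmonic frequencies are computed as well; which member has the lower, that is the more negative, reaction energy is said only for differences above 1.0 kcal/mol; in the free energies the temperature is 298.15 K and each molecule is an ideal gas at 1 atm; both reactions split one molecule into two; the entropy gained with the new free motion enters only the free energy, with a minus sign.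

Taken in electronic energy, the reaction energy is 26.3 kcal/mol in the 3,5-difluorophenyl member's case and 24.0 kcal/mol in the 2-furyl member's; the 2-furyl member's reaction energy is the lower of the two, by 2.3 kcal/mol.

In free energy the reaction energy of the 3,5-difluorophenyl member is 9.1 kcal/mol and that of the 2-furyl member 6.8 kcal/mol, so that the 2-furyl member lies 2.3 kcal/mol lower.

On paper, the 2-furyl member's reaction forwards and the 3,5-difluorophenyl member's backwards add up to an exchange, whose energy is the 2-furyl member's reaction energy less the 3,5-difluorophenyl member's.

As the kind of energy changes, the 3,5-difluorophenyl member's reaction energy shifts by -17.2 kcal/mol, the 2-furyl member's by -17.2 kcal/mol; the difference is -2.3 kcal/mol both times: unchanged to the tenth.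

Within the class (170 counted pairs from 138 reactions), 0.6 kcal/mol is the median size of a difference's change, 17.6 kcal/mol that of a reaction energy's shift; in eight pairs out of ten the change is 1.1 kcal/mol or less; ranking is possible in electronic energy for 136 pairs: in free energy the ranking comes out the same in 124, opposite in none, too close to call in 12; the pairs counted for the class include this pair.

If a further pair from the class is to be judged, take the difference in free energy to be its value in electronic energy: within 1.1 kcal/mol of that value eight times out of ten; the ranking is kept in 124 of 136 ranked pairs; one reaction energy alone shifts by 17.6 kcal/mol in the median, at least double the 0.6 kcal/mol of a difference; whether the harmonic treatment is right in itself, these counts do not say.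

In this pair the difference is the same to the tenth at both settings, within the rule's 1.1 kcal/mol; the 2-furyl member stays the lower member, in electronic energy and in free energy.

How often such an estimate holds was counted on some computed cases of the class; for further cases it may hold less often.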